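`N[C:2]1=[CH:6]O[CH2:3][C:1]([NH2:5])=[CH:7]1`

The step requires one new bond, C3-C6, and the loss of one old bond, C3-C1. In the reactant `N[C:2]1=[CH:6]O[CH2:3][C:1]([NH2:5])=[CH:7]1` the methylene carbon C3 stands between the ring oxygen and C1, the carbon that bears the amino nitrogen N5. The ring as drawn has six members. C6 is the other neighbour of the same oxygen, so a link from C3 to C6 closes a three-membered ring of two carbons and one oxygen. The six-membered ring is opened in the same step, and the product `N/[C:2]([CH:6]1O[CH2:3]1)=[CH:7]/[C-:1]=[NH2+:5]` is an open chain that carries this small ring on C2.

The drawn structures show further changes along the chain. C2-C6 drops to a single bond, and C2-C7 rises to a double bond. C1-C7 drops to a single bond, and C1-N5 rises to a double bond. In the product as drawn, C1 carries a formal negative charge and N5 a formal positive one. At the saddle point five of the six labelled atoms form a ring, and one bond that changes lies outside it.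

The whole reaction is `N[C:2]1=[CH:6]O[CH2:3][C:1]([NH2:5])=[CH:7]1>>N/[C:2]([CH:6]1O[CH2:3]1)=[CH:7]/[C-:1]=[NH2+:5]`. The saddle point and the minima on both sides were optimised at B3LYP-D3(BJ)/def2-SVP in the gas phase, and every other level treated below is a single point on those structures. Two matters are open. How high is the barrier for moving C3 from one carbon to another? And by how much does the number differ from level to level for this one saddle point?

A convention comes before any energy: unless something else is named, an energy here is an electronic energy at B3LYP-D3(BJ)/def2-SVP in the gas phase, and a barrier is counted from the minimum at the reactant end of the path. For the barrier itself, with the saddle point and the minima on both sides kept as optimised at B3LYP-D3(BJ)/def2-SVP, the barrier in electronic energy above the minimum at the reactant end of the path in the gas phase comes to 86.8 kcal/mol at B3LYP-D3(BJ)/def2-SVP, 88.8 kcal/mol at M06-2X/def2-TZVP and 88.6 kcal/mol at ωB97M-V/def2-TZVP. The difference against the geometry's own level can be taken one level after another. For the first of them, going from B3LYP-D3(BJ)/def2-SVP to M06-2X/def2-TZVP//B3LYP-D3(BJ)/def2-SVP, in electronic energy in the gas phase, raises the barrier, counted from the minimum at the reactant end of the path, by 1.9 kcal/mol. For the second, going from B3LYP-D3(BJ)/def2-SVP to ωB97M-V/def2-TZVP//B3LYP-D3(BJ)/def2-SVP, in electronic energy in the gas phase, raises the barrier, counted from the minimum at the reactant end of the path, by 1.8 kcal/mol.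

What separates the two ends of the path? The geometry's own level yields a reaction energy in electronic energy between the minima at the two ends of the path at B3LYP-D3(BJ)/def2-SVP in the gas phase that comes to 44.1 kcal/mol. The next level in the series has a reaction energy in electronic energy between the minima at the two ends of the path at M06-2X/def2-TZVP//B3LYP-D3(BJ)/def2-SVP in the gas phase that comes to 41.9 kcal/mol. The series closes with a reaction energy in electronic energy between the minima at the two ends of the path at ωB97M-V/def2-TZVP//B3LYP-D3(BJ)/def2-SVP in the gas phase that comes to 41.6 kcal/mol.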